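Student: Here is `C/[N+:3]([CH2-:8])=[CH:1]\C#N.CC(=O)N[CH:5]=[CH2:2]>>CC(=O)N[C@@H:5]1[C@@H:1](C#N)[N:3](C)[CH2:8][CH2:2]1`; which bonds change, how far does the barrier of this step move between two kinds of calculation, and what should I allow for on a next step of this class?

Tutor: Two bonds have to be made, C1-C5 and C8-C2, and none has to be broken outright. As drawn, from left to right, this step is a 1,3-dipolar cycloaddition of an azomethine ylide to an alkene. Take the left-hand molecule, `[CH2-:8]/[N+:3](C)=[CH:1]/C#N`. Its three-atom chain runs C8, N3, C1. C8 is a methylene end with a formal negative charge. N3 carries the formal positive charge and a methyl group, and it is double-bonded to C1. C1 carries one hydrogen and the cyano group. The partner, `[CH2:2]=[CH:5]NC(C)=O`, is an alkene with two different ends: C2 is a bare methylene end, and C5 carries one hydrogen and the nitrogen of an acetamide group, an amide whose nitrogen holds its own hydrogen. C8 meets C2, the methylene end of each partner, and C1 meets C5, the substituted end of each partner. C5-C2 drops to a single bond, and so does N3-C1. The transition state has the exo shape. In the product, `CC(=O)N[C@H:5]1[CH2:2][CH2:8][N:3](C)[C@@H:1]1C#N`, a saturated five-membered ring is new, closed by the two new bonds, and N3 is a neutral ring nitrogen holding its methyl group. C1 now bears the cyano group and C5 the amide nitrogen, and each of these two neighbouring ring carbons is a stereocentre as drawn, with one hydrogen.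

Counted from the complex of the two partners: electronic energies, gas phase, geometries from B3LYP-D3(BJ)/def2-SVP throughout. The barriers here count from the complex to which the two molecules first bind: at B3LYP-D3(BJ)/def2-SVP it lies 11.6 kcal/mol below them, and from them the barrier would read -1.5 kcal/mol, a negative number. Keep basis-set superposition in mind: with a double-zeta basis, partners that sit close use each other's basis functions, so the complex and the saddle point both come out a few kcal/mol too low relative to the separated molecules. The barrier of this step: 10.1 kcal/mol at B3LYP-D3(BJ)/def2-SVP; 10.5 kcal/mol at B3LYP-D3(BJ)/def2-TZVP; the move, +0.4 kcal/mol. That move has a median of +1.4 kcal/mol in its class (308 steps computed alike) and runs from +0.8 kcal/mol to +1.9 kcal/mol in eight of ten: this step lies under the lower end of that span. In eight of ten or more of these steps the class's median, added to the barrier at B3LYP-D3(BJ)/def2-SVP, gave the barrier at B3LYP-D3(BJ)/def2-TZVP to within 0.6 kcal/mol: on a next step of the class computed alike allow for that much. This step's own sum, 11.5 kcal/mol, misses its barrier at B3LYP-D3(BJ)/def2-TZVP by 1.0 kcal/mol: more than the allowance; without the median added the miss is 0.4 kcal/mol; this step is itself among the 308 steps counted.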